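Two molecules, the dipole `FC(F)[C:1]#[N+:8][S-:9]` and the imine `C/[CH:4]=[N:5]/c1ccccc1`, can join in two ways. The dipole offers two ends, C1, which carries the difluoromethyl group, and S9, with N8 between them. The imine offers C4, which carries the methyl group, and N5, which carries the phenyl group. Each end of the dipole has to meet one atom of the imine, and the fork lies in the pairing.

On the carbon to dipole carbon path the new bonds are C1-C4 and S9-N5: `FC(F)[C:1]#[N+:8][S-:9].C/[CH:4]=[N:5]/c1ccccc1>>C[C@H:4]1[C:1](C(F)F)=[N:8][S:9][N:5]1c1ccccc1`. The carbon to dipole carbon path: this way round is one of two ways in which these two partners could add; calculation alone does not settle which way such partners take in an experiment. On the carbon to dipole sulfur path the pairing is crossed, and the new bonds are C1-N5 and S9-C4: `FC(F)[C:1]#[N+:8][S-:9].C/[CH:4]=[N:5]/c1ccccc1>>C[C@@H:4]1[S:9][N:8]=[C:1](C(F)F)[N:5]1c1ccccc1`.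

Each product holds a five-membered ring. In the product of the carbon to dipole carbon path, S9 stands between N8 and N5, and C1 is joined to C4. In the product of the carbon to dipole sulfur path, S9 stands between N8 and C4, and C1 is joined to N5. On both paths C4-N5 drops to a single bond, and C1-N8, drawn triple in the dipole, is drawn double in the product. N8 gains no new partner on either path and stays bonded to C1 and S9. The phenyl group stays on N5, the methyl group on C4 and the difluoromethyl group on C1.

Three questions are open. How far have the new bonds come at each transition state? How high is each barrier, once sulfur has to choose between nitrogen and carbon? And in what do the two transition states differ?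

Progress along a bond needs a measure, and charges need a definition. The charges are IAO charges and the bond orders are of Wiberg's kind, in the IAO basis, at B3LYP-D3(BJ)/def2-SVP. The transition state is early in both paths. Of the two new bonds on the carbon to dipole carbon path, which has come further? C1-C4 has covered 38% of the way to its product bond order at the transition state of the carbon to dipole carbon path, and S9-N5 has covered 22% of the way to its product bond order. Set directly against each other, at the transition state of the carbon to dipole carbon path, S9-N5 is less advanced than C1-C4. On the crossed pairing the same measure applies to C1-N5 and S9-C4. C1-N5 has covered 30% of the way to its product bond order at the transition state of the carbon to dipole sulfur path, and S9-C4 has covered 17% of the way to its product bond order.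

The heights of the two saddle points come next. The setting, unless another is named: electronic energy, ωB97M-V/def2-TZVP//B3LYP-D3(BJ)/def2-SVP, the gas phase; a barrier is measured from the separated molecules. Placed side by side, going from the carbon to dipole sulfur path to the carbon to dipole carbon path raises the barrier in electronic energy above the separated molecules at ωB97M-V/def2-TZVP//B3LYP-D3(BJ)/def2-SVP in the gas phase by 12.9 kcal/mol, from -1.2 kcal/mol to 11.7 kcal/mol. The carbon to dipole sulfur path is favoured over the carbon to dipole carbon path, of the paths computed. A second pair of barriers comes with the optimised structures themselves: the barrier in electronic energy above the separated molecules at B3LYP-D3(BJ)/def2-SVP in the gas phase on the carbon to dipole sulfur path, -5.2 kcal/mol, is lower than that on the carbon to dipole carbon path, 3.4 kcal/mol. The two five-membered rings also stand apart as products: the reaction energy in electronic energy between the separate, relaxed molecules of the two sides at ωB97M-V/def2-TZVP//B3LYP-D3(BJ)/def2-SVP in the gas phase on the carbon to dipole sulfur path, -53.4 kcal/mol, is lower than that on the carbon to dipole carbon path, -44.0 kcal/mol.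

What remains is the charge at the two saddle points. Start with the dipole carbon: the charge on C1 at the transition state of the carbon to dipole carbon path, 0.03 e, is more negative than that at the transition state of the carbon to dipole sulfur path, 0.11 e. On the crossed pairing the imine atoms carry a charge of -0.22 e on N5 at the transition state of the carbon to dipole sulfur path and a charge of 0.07 e on C4. Their counterparts on the other route are a charge of -0.28 e on N5 at the transition state of the carbon to dipole carbon path and a charge of 0.02 e on C4. The sulfur end of the dipole comes last: the charge on S9 at the transition state of the carbon to dipole sulfur path, -0.10 e, is more negative than that at the transition state of the carbon to dipole carbon path, 0.14 e. Does the charge on S9 at the transition state go along with the barrier here? In this pair the lower barrier in electronic energy above the separated molecules at ωB97M-V/def2-TZVP//B3LYP-D3(BJ)/def2-SVP in the gas phase goes with the more negative charge on S9 at the transition state.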